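`Br[c:3]1[cH:6][cH:2]o[cH:8]1.CO/[CH:9]=[CH:1]/C=O`

Two bonds have to be made: C2-C1 forms and C8-C9 forms. Nothing is marked as breaking. I commit to that list and look at the molecules.

The ring partner is `Br[c:3]1[cH:6][cH:2]o[cH:8]1`. It is a five-membered ring with one oxygen. C2 and C8 are the two carbons next to that oxygen. Bromine is on C3, and C3 is joined to C8. C6 lies between C3 and C2. The other partner is `CO/[CH:9]=[CH:1]/C=O`. C9 bears the methoxy group, C1 bears the aldehyde group.

Now the bookkeeping inside the frames. C2-C6 drops to a single bond. C3-C8 drops to a single bond. C6-C3 rises to a double bond. C1-C9 drops to a single bond. The product is `CO[C@H:9]1[C@H:8]2O[C@H:2]([CH:6]=[C:3]2Br)[C@@H:1]1C=O`, with the oxygen bridging C2 and C8.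

At the saddle point the reacting atoms form a ring of six atoms, and its shape is endo, with the aldehyde carbonyl group s-cis to the reacting C1-C9 double bond. The saddle point and the minima on both sides were optimised at B3LYP-D3(BJ)/def2-SVP. Every other level named below is a single point on those geometries.

What do I want to know? How high is the barrier? How much does the number differ when another level is put on these structures? What does the step give back?

I need a convention before any energy: barriers are counted from the separated molecules; unless something else is named they are given in electronic energy, in the gas phase, at B3LYP-D3(BJ)/def2-SVP.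

Shifts come before the values. I keep the name of the geometry's level and swap the basis set: in electronic energy in the gas phase, the change from B3LYP-D3(BJ)/def2-SVP to B3LYP-D3(BJ)/6-31G(d)//B3LYP-D3(BJ)/def2-SVP moves the barrier, counted from the separated molecules, by 0.8 kcal/mol, which counts as about the same. Next level, with that second basis set kept: in electronic energy in the gas phase, the change from B3LYP-D3(BJ)/def2-SVP to M06-2X/6-31G(d)//B3LYP-D3(BJ)/def2-SVP moves the barrier, counted from the separated molecules, by 0.7 kcal/mol, which counts as about the same. Then the triple-zeta entry: in electronic energy in the gas phase, the change from B3LYP-D3(BJ)/def2-SVP to PBE0-D3(BJ)/def2-TZVP//B3LYP-D3(BJ)/def2-SVP moves the barrier, counted from the separated molecules, by 0.5 kcal/mol, which counts as about the same. For the remaining level, in electronic energy in the gas phase, the change from B3LYP-D3(BJ)/def2-SVP to ωB97X-D/def2-SVP//B3LYP-D3(BJ)/def2-SVP raises the barrier, counted from the separated molecules, by 2.8 kcal/mol.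

Now the barriers themselves, in that order of levels: the barrier in electronic energy above the separated molecules in the gas phase, always with the saddle point and the minima on both sides as optimised at B3LYP-D3(BJ)/def2-SVP, comes to 21.4 kcal/mol at B3LYP-D3(BJ)/def2-SVP, 20.6 kcal/mol at B3LYP-D3(BJ)/6-31G(d), 22.1 kcal/mol at M06-2X/6-31G(d), 21.9 kcal/mol at PBE0-D3(BJ)/def2-TZVP and 24.2 kcal/mol at ωB97X-D/def2-SVP.

The reaction energies get their own paragraph. For the geometry's own level the calculation finds a reaction energy in electronic energy between the separate, relaxed molecules of the two sides at B3LYP-D3(BJ)/def2-SVP in the gas phase that comes to -0.9 kcal/mol. With the other basis set I get a reaction energy in electronic energy between the separate, relaxed molecules of the two sides at B3LYP-D3(BJ)/6-31G(d)//B3LYP-D3(BJ)/def2-SVP in the gas phase that comes to -3.3 kcal/mol. The third entry is a reaction energy in electronic energy between the separate, relaxed molecules of the two sides at M06-2X/6-31G(d)//B3LYP-D3(BJ)/def2-SVP in the gas phase that comes to -7.9 kcal/mol. The fourth is a reaction energy in electronic energy between the separate, relaxed molecules of the two sides at PBE0-D3(BJ)/def2-TZVP//B3LYP-D3(BJ)/def2-SVP in the gas phase that comes to -6.3 kcal/mol. The fifth is a reaction energy in electronic energy between the separate, relaxed molecules of the two sides at ωB97X-D/def2-SVP//B3LYP-D3(BJ)/def2-SVP in the gas phase that comes to -6.7 kcal/mol.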